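`N#CC[C:3]1=[CH:1][C:4](=O)[C@@H:7]1F`

Read the drawing by its groups: a fluorine and a hydrogen sit on C7, a carbonyl oxygen on C4, a cyanomethyl group on C3, and a hydrogen on C1: `N#CC[C:3]1=[CH:1][C:4](=O)[C@@H:7]1F>>N#CC/[C:3]([CH:1]=[C:4]=O)=[CH:7]\F`.

As drawn, from left to right, this step is an electrocyclic ring opening of a cyclobutenone to a vinylketene.

The reactant is a four-membered carbon ring, and going round it one meets C3, C1, C4 and C7, then C3 again. C3 and C1 share the one carbon-carbon double bond of the ring. C3 carries the side chain, a methylene group that ends in a cyano group; neither of these is among the reacting atoms. C1 bears its single hydrogen and is bonded to the carbonyl carbon C4. C4 has its oxygen and two ring neighbours, C1 and C7. C7 is the one saturated carbon of the ring: it is bonded to C3 and C4, it bears fluorine and hydrogen, and as drawn it is a stereocentre. The fluorine therefore stands directly on one end of the bond that is lost, and the carbonyl carbon stands on the other end.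

All four bonds of the ring change, and the carbon-oxygen double bond and the cyano group are drawn the same on both sides. C4-C7 breaks. C4-C1 rises to a double bond. C3-C7 rises to a double bond. C1-C3 drops to a single bond.

The product is an open chain with two new double bonds. At one end stands the ketene unit, where C4 bears two double bonds, one to oxygen and one to C1. At the other end stands C7, now an alkene carbon bearing fluorine and hydrogen, its stereocentre gone. C3 holds the cyanomethyl group and joins the two ends.

B3LYP-D3(BJ)/def2-SVP for energies, geometries and harmonic frequencies alike, an ideal gas at 298.15 K and 1 atm; in this class one molecule passes through the saddle point, and barriers count from the reactant at its lowest located minimum.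

From electronic to Gibbs free energy a barrier adds three changes: zero-point energy, thermal enthalpy, and entropy times minus the temperature.

In electronic energy 21.7 kcal/mol, in free energy 19.9 kcal/mol: this reaction's correction comes to -1.8 kcal/mol.

One molecule keeps its translation and nearly all its rotation: the entropy term alone comes to -0.1 kcal/mol.

In the 606 reactions counted for this class the median correction is -1.8 kcal/mol, four in five from -2.4 kcal/mol to -1.3 kcal/mol; here it lies inside that range.

For a further reaction of the class: its electronic barrier less 1.8 kcal/mol, margin 0.6 kcal/mol: enough in at least four of five counted reactions.

Here: 19.9 kcal/mol with the median correction, 19.9 kcal/mol by the calculation: 0.0 kcal/mol apart, inside the margin.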